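`C[C:4]([CH3:2])=[C:5](C)/[CH:1]=[N:9]/C1CC1`

The imine nitrogen N9 carries a cyclopropyl group and is doubly bonded to C1, a carbon with one hydrogen. C1 is attached to C5, which bears a methyl group and is doubly bonded to C4. C4 bears two methyl groups, and one of them, C2, holds the hydrogen H2 that moves. As drawn, the step is `C[C:4]([CH3:2])=[C:5](C)/[CH:1]=[N:9]/C1CC1>>C[C:4](=[CH2:2])/[C:5](C)=[CH:1]\[NH:9]C1CC1`. As drawn, from left to right, this step is a [1,5] sigmatropic shift of hydrogen from a methyl group, cis to the imine carbon and facing the lone pair of nitrogen, to the nitrogen of a 1-azadiene, giving a dienamine. H2-C2 breaks and H2-N9 forms. C2-C4 rises to a double bond, C4-C5 drops to a single bond, C5-C1 rises to a double bond and C1-N9 drops to a single bond.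

From these structures one would expect the electrons to shift in a closed loop, in one event with one transition state. The forecaster reasoned that nothing in the molecule pointed to a stepwise alternative, and that the breaking of H2-C2 and the forming of H2-N9 should advance together. The forecaster judged that the dienamine should lie close to the imine in energy or slightly above it, so the transition state should sit near the middle of the path. The forecaster argued that the hydrogen must bridge the two ends of a chain at some cost, and that nitrogen as the receiving atom should ease the barrier somewhat.

Now the calculation. The setting, unless another is named: electronic energy, B3LYP-D3(BJ)/def2-SVP, the gas phase, with a barrier measured from the minimum at the reactant end of the path. The bond orders are of Wiberg's kind, in the IAO basis and the charges are IAO charges. The atom to follow is H2, between C2 and N9. For this atom, 4% of the way along the stretch of the path in which the bonds change, the electronic energy at B3LYP-D3(BJ)/def2-SVP in the gas phase lies 10.1 kcal/mol above the minimum at the reactant end of the path; H2-N9 measures 1.91 Å (bond order 0.06), H2-C2 measures 1.10 Å (0.88).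

Where along that stretch does the transition state lie? The transition state lies at 45% of the stretch of the path in which the bonds change. The blind forecast that the transition state would be central holds: early or late is judged here by the bond orders: on average the two forming and breaking bonds have come 52% of their way at the transition state (early under 40%, late over 60%), which makes it central; the place on the way, in per cent of the stretch, is a second measure.

How do the two bonds to H2 compare there? At the transition state, H2-C2 and H2-N9 are about equally far along. Taken over the stretch, H2-N9 reaches half of its change at 45% of the stretch of the path in which the bonds change, and H2-C2 reaches half of its change at 43% of that stretch. As to the sequence of the two bonds, the blind forecast that the two bonds would change together along the path is left without a verdict here.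

How high is the climb to the transition state? The calculation gives a barrier of 29.1 kcal/mol in electronic energy above the minimum at the reactant end of the path at ωB97M-V/def2-TZVP//B3LYP-D3(BJ)/def2-SVP in the gas phase. Alongside it stands a barrier of 25.6 kcal/mol in electronic energy above the minimum at the reactant end of the path at B3LYP-D3(BJ)/def2-SVP in the gas phase. The blind forecast of 34.0 kcal/mol for the barrier in electronic energy above the minimum at the reactant end of the path at B3LYP-D3(BJ)/def2-SVP in the gas phase came out 8.4 kcal/mol too high.

Back at H2, 48% of the way along the stretch of the path in which the bonds change, the electronic energy at B3LYP-D3(BJ)/def2-SVP in the gas phase lies 25.2 kcal/mol above the minimum at the reactant end of the path; H2-N9 measures 1.26 Å (bond order 0.51), H2-C2 measures 1.45 Å (0.38). From the point at 48% of that stretch the energy has 22.1 kcal/mol yet to fall to the minimum at the product end of the path. The step has a 3.1 kcal/mol reaction energy in electronic energy between the minima at the two ends of the path at B3LYP-D3(BJ)/def2-SVP in the gas phase. The blind forecast that the path would run in one stage holds: the path runs in one stage.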